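What the forecaster could see was the drawing: the reactant, the product and the bonds that change. It could see no energy, no distance and no charge from the calculation. The step as drawn is `CCOC(=O)/[CH:7]=[CH:6]/[CH2:3][N+:8](C)(C)[O-:2]>>CCOC(=O)[C@H:7]([CH:6]=[CH2:3])[O:2][N:8](C)C`. As drawn, from left to right, this step is a [2,3]-Meisenheimer rearrangement of an allylic amine oxide.

In the reactant, N8 carries two methyl groups, the oxygen O2 and the methylene carbon C3, with a formal positive charge on N8 and a formal negative charge on O2. C3 is joined to C6, C6 is joined to C7 by a double bond, and C7 bears the ethyl ester group. In the product, O2 is bonded to both N8 and C7, and neither of these two atoms has a formal charge. C7 now carries the ester group, O2, C6 and a hydrogen. Reading the drawing, C7-O2 forms and C3-N8 breaks. C6-C3 rises to a double bond and C7-C6 drops to a single bond.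

From these structures the forecaster built its case in a few moves. The forecaster reasoned that bond making and bond breaking would occur together in a cyclic transition state. It reasoned that no charged intermediate would be needed. The forecaster thought that a weaker carbon-nitrogen bond would be traded for a stronger carbon-oxygen bond. It reasoned that the charge separation of the amine oxide would disappear, and it concluded that the step would be clearly downhill. The forecaster argued that a downhill concerted shift should have an early transition state with both partial bonds still long.

The ester group entered the estimate of the barrier twice. The forecaster judged that this group would pull electron density from the alkene and, mistakenly, that it would make C7 a good acceptor for the incoming oxygen, whereas a conjugated ester makes the far carbon, C6, the electrophilic one. It assumed that carrying the ester group through the cyclic geometry would cost something, and it expected the barrier to stand above that of a plain allylic amine oxide. For the geometry, the forecaster expected C3-N8 to be stretched and C7-O2 to be slightly longer than that breaking bond. The forecaster concluded with one figure for the barrier and one length for each of the two partial bonds.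

The calculation now takes these questions one at a time. For the energies that come next, here the level is ωB97X-D/def2-TZVP//B3LYP-D3(BJ)/def2-SVP in the gas phase, energies are told in free energy (low modes after Grimme, 1 atm) and a barrier is measured from the reactant at its lowest located minimum, save where something else is named. How high is the climb? It comes out as a barrier of 17.5 kcal/mol at ωB97X-D/def2-TZVP//B3LYP-D3(BJ)/def2-SVP in the gas phase, in free energy (low modes after Grimme, 1 atm), above the reactant at its lowest located minimum. The blind forecast of 23.0 kcal/mol for the barrier in free energy (low modes after Grimme, 1 atm) above the reactant at its lowest located minimum at ωB97X-D/def2-TZVP//B3LYP-D3(BJ)/def2-SVP in the gas phase lies 5.5 kcal/mol over the calculated value. For the step as a whole, the calculation gives a reaction energy of -11.3 kcal/mol at ωB97X-D/def2-TZVP//B3LYP-D3(BJ)/def2-SVP in the gas phase, in free energy (low modes after Grimme, 1 atm), between the reactant and the product, each at its lowest located minimum.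

What does the optimised transition state look like? It is s-cis, with the oxygen of the non-reacting carbonyl group on C7 on the same side of its bond to C7 as the double bond C7-C6. The breaking bond starts as C3-N8 at 1.55 Å at the reactant end of the path, and the saddle point has C3-N8 at 2.24 Å at the transition state. The forecast of 2.05 Å for C3-N8 is 0.19 Å shorter than the calculated value. The forming bond ends as C7-O2 at 1.43 Å at the product end of the path, and the optimised saddle point has C7-O2 at 2.23 Å at the transition state. For this distance, the forecast of 2.15 Å for C7-O2 is 0.08 Å shorter than the calculated value and counts as a hit.

Distances alone leave open how far each bond has come, and a second measure is needed. For that measure, charges are IAO charges and bond orders are Wiberg bond orders in the IAO basis, at B3LYP-D3(BJ)/def2-SVP. The saddle point carries C7-O2 with a bond order of 0.27 at the transition state and C3-N8 with a bond order of 0.31. Along the carbon chain it carries C6-C3 with a bond order of 1.47 and C7-C6 with a bond order of 1.47.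

The charges can be read atom by atom, each beside its own starting value. The oxygen begins with -0.70 e on O2 at the reactant end of the path and reaches -0.43 e on O2 at the transition state. The nitrogen begins with 0.29 e on N8 at the reactant end of the path and reaches 0.18 e on N8 at the transition state. The carbon that parts from nitrogen begins with -0.16 e on C3 at the reactant end of the path and reaches -0.26 e on C3 at the transition state. The carbon that receives the oxygen begins with -0.17 e on C7 at the reactant end of the path and reaches -0.12 e on C7 at the transition state.

Where, then, does the saddle point stand on the path? C7-O2 has made 27% of its change in bond order, and C3-N8 has made 65% of its change in bond order. At the transition state, C3-N8 is further along than C7-O2. The two forming and breaking bonds have made 46% of their change in bond order on average at the transition state, with a synchronicity of 0.58 at the transition state. The blind forecast that the transition state would be early does not hold: this is a central transition state.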